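`[H]/N=[C:9](/N)[N:6](N)C[CH:8]=[O:7]`

The reacting nitrogen N6 of this step bears three substituents as drawn: an amino group, a methylene carbon and the guanidine carbon C9. The reaction as drawn is `[H]/N=[C:9](/N)[N:6](N)C[CH:8]=[O:7]>>[H]/N=[C:9](/N)[O:7][C@H:8]1C[N:6]1N`. The steps of its class are taken from two public data sets and computed anew: those in which the same pattern of bonds between the same elements forms, breaks and changes in order.

C9 carries two further nitrogens, an imine nitrogen with its hydrogen and an amino group, and the three nitrogens on this carbon make up the guanidine unit. The methylene carbon on N6 is bonded in turn to C8, the carbon of an aldehyde group, which bears one hydrogen and is doubly bonded to O7. The reactant holds no ring.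

Between these labelled atoms, the new bond N6-C8 forms, joining the nitrogen to the aldehyde carbon, and C8-O7 drops to a single bond. In the same step the new bond C9-O7 forms and N6-C9 breaks, so the guanidine carbon leaves N6 and ends on O7. At the saddle point the reacting atoms N6, C8, O7 and C9 form a ring of four atoms. The amino group on N6, the methylene carbon and the two other nitrogens on C9 stay in place.

New in the product `[H]/N=[C:9](/N)[O:7][C@H:8]1C[N:6]1N` is a three-membered ring of N6, the methylene carbon and C8. C8 is now a stereocentre bearing O7 and one hydrogen, and O7 links it to C9, which bears the imine nitrogen, the amino group and this oxygen.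

Counted from the minimum at the reactant end of the path: electronic energies, gas phase, geometries from B3LYP-D3(BJ)/def2-SVP throughout. Between B3LYP/def2-SVP and B3LYP-D3(BJ)/def2-SVP this step's barrier moves by -0.2 kcal/mol: from 70.2 kcal/mol to 70.0 kcal/mol. The 96 steps of its class computed alike show -0.3 kcal/mol in the median for that change, eight of ten between -1.0 kcal/mol and +0.2 kcal/mol: this step lies inside that span. The class's median move, -0.3 kcal/mol, is small: what counts on a next step of this class computed alike is the allowance: the barrier at B3LYP/def2-SVP with the median added came within 0.7 kcal/mol of the barrier at B3LYP-D3(BJ)/def2-SVP in eight of ten or more of these steps. For this step the sum is 69.9 kcal/mol and the barrier at B3LYP-D3(BJ)/def2-SVP 70.0 kcal/mol: 0.1 kcal/mol apart, within the allowance; taken as it is, the barrier at B3LYP/def2-SVP misses that at B3LYP-D3(BJ)/def2-SVP by 0.2 kcal/mol; this step is itself among the 96 steps counted.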